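Let us put the two structures on the board, `c1coc([C:6](/[CH:9]=[CH:3]\[CH:1]=[CH2:5])=[O:4])c1` on the left and `c1coc([C:6]2=[CH:9][CH:3]=[CH:1][CH2:5][O:4]2)c1` on the right, and begin where the forecaster began. On first seeing them the forecaster pictured a ring closure in which six atoms take part, with oxygen O4 at one end of the chain and the methylene carbon C5 at the other. The forecaster reasoned that the double bond in the middle of the chain would already let C5 come within reach of O4. It reasoned that the polarized carbonyl group should make oxygen the nucleophilic partner and C5 a mildly electrophilic one, and that this should make the closure easier than that of an all-carbon chain. The forecaster thought that the furyl group on C6 would take the barrier down a little further. The forecaster judged that the step should be roughly thermoneutral, since a carbonyl double bond would be traded for a carbon-oxygen single bond and an enol ether double bond. From that balance it reasoned that the transition state should be central, with the new bond expected to be still stretched there.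

Now we read the drawing ourselves, bond by bond. The one new bond is C5-O4, which forms and closes a six-membered ring. C5-C1 drops to a single bond. C1-C3 rises to a double bond. C3-C9 drops to a single bond. C9-C6 rises to a double bond. C6-O4 drops to a single bond. The furan ring hangs on C6 on both sides of the arrow, and nothing in it is redrawn.

What does the saddle point look like? We start with the distance between the two ends of the chain. The optimised structure has C5-O4 measuring 1.97 Å at the transition state, and the finished ring has C5-O4 measuring 1.43 Å at the product end of the path. On this length, the blind forecast of 2.05 Å for C5-O4 at the transition state is 0.08 Å longer than the calculated value and counts as a hit.

Next we ask how the bonds around the ring stand at that point. A word on terms: by bond order is meant the Wiberg bond order in the IAO basis, by charge the IAO charge, at B3LYP-D3(BJ)/def2-SVP. For the new bond we find C5-O4 with a bond order of 0.38 at the transition state. Among the carbon-carbon bonds there are C5-C1 with a bond order of 1.43, C1-C3 with a bond order of 1.40 and C3-C9 with a bond order of 1.44. The ring is completed by C9-C6 with a bond order of 1.26 and C6-O4 with a bond order of 1.46. As a share of its way, C5-O4 has made 38% of its change in bond order. The path has a single stage. Where along the path does this place the saddle point? The blind forecast that the transition state would be central does not hold: this is an early transition state.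

That leaves the energies, and we fix our convention once: energies are given in electronic energy at B3LYP-D3(BJ)/def2-TZVP//B3LYP-D3(BJ)/def2-SVP in the gas phase, unless something else is named, and a barrier is counted from the minimum at the reactant end of the path. Between the two minima the calculation gives a -2.9 kcal/mol reaction energy in electronic energy between the minima at the two ends of the path at B3LYP-D3(BJ)/def2-TZVP//B3LYP-D3(BJ)/def2-SVP in the gas phase. How high is the climb from the open chain? We obtain a barrier in electronic energy above the minimum at the reactant end of the path at B3LYP-D3(BJ)/def2-TZVP//B3LYP-D3(BJ)/def2-SVP in the gas phase that comes to 16.7 kcal/mol. Set against this value, the blind forecast of 22.0 kcal/mol for the barrier in electronic energy above the minimum at the reactant end of the path at B3LYP-D3(BJ)/def2-TZVP//B3LYP-D3(BJ)/def2-SVP in the gas phase lies 5.3 kcal/mol over the calculated value.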